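Groups on the reacting atoms, straight off the drawing `C[C:4]([O:3][CH2:7][C:2](c1ccoc1)=[CH2:6])=[S:5]>>C[C:4](=[O:3])[S:5][CH2:6][C:2](c1ccoc1)=[CH2:7]`: C4 carries a methyl group, and C2 carries a furan ring, bonded through a ring carbon that has no bond to the ring oxygen. As drawn, from left to right, this step is a [3,3] rearrangement of an O-allylic thiono compound to the S-allylic thiolo compound, drawn as one step. In the reactant, C4 is a thiocarbonyl carbon, double-bonded to S5 and single-bonded to O3. O3 is bonded to the methylene carbon C7, C7 is bonded to C2, and C2 is double-bonded to the terminal methylene carbon C6. Beyond hydrogen, C6 and C7 carry no substituent on either side of the arrow. S5-C6 forms and O3-C7 breaks. C4-O3 rises to a double bond, making C4 a carbonyl carbon in the product, and S5-C4 drops to a single bond. C7-C2 rises to a double bond, and C2-C6 drops to a single bond. At the saddle point, O3, C4, S5, C6, C2 and C7 form a ring of six atoms, chair in shape. No structure was relaxed in a solvent model: each such model acts on the gas-phase geometries as they are; each barrier stands above the reactant at its lowest located minimum; every barrier here is an electronic energy at B3LYP-D3(BJ)/def2-SVP. This step's barrier is 31.3 kcal/mol in the gas phase and 28.8 kcal/mol in a conductor-like polarizable continuum model of acetonitrile; the shift with the change of medium is -2.5 kcal/mol. Looking at all 367 counted steps of this class, this change of medium moves the barrier by -1.6 kcal/mol in the median; -2.5 kcal/mol to -0.5 kcal/mol covers eight of ten steps; this step, itself counted, lies at the lower edge of that span. If a further step of this class is in question, take 1.6 kcal/mol off the value in the gas phase, and the result estimates that step's barrier in the conductor-like model of acetonitrile; the margin on that is 1.1 kcal/mol, the farthest that the span runs from its median; the margin takes up the spread of the shift: how near a continuum model comes to a real solvent is another matter; the margin of this class is larger than half of its median shift (1.1 kcal/mol against 1.6 kcal/mol): in eight of ten counted steps the barrier shifts the same way, by -2.5 kcal/mol at one end and -0.5 kcal/mol at the other. This step's barrier by the rule is 31.3 kcal/mol less 1.6 kcal/mol, which is 29.7 kcal/mol, and the calculation in the conductor-like model of acetonitrile has 28.8 kcal/mol; the gap, 0.9 kcal/mol, lies inside the margin; had nothing been taken off, 2.5 kcal/mol would lie between the two.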